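The forecaster saw the two drawn structures, the bonds that change, the method and the medium, and no number from the calculation. The reactant is `O[CH:7]([OH:2])[CH:8]=[C:1]=[O:6]`, and the product is `O/[CH:7]=[CH:8]\[C:1](=[O:6])[OH:2]`. In the reactant C7 carries two hydroxyl groups, one of them O2, and is bonded to C8. C8 is doubly bonded to C1, and C1 is doubly bonded to O6. In the product O2 sits on C1. C7-O2 breaks and O2-C1 forms. C7-C8 rises to a double bond, and C8-C1 drops to a single bond. At the transition state the reacting atoms form a ring of four atoms.

The forecaster reasoned that C1 is strongly electrophilic and that the lone pair of O2 would find a willing acceptor there. It reasoned that the hydroxyl group remaining on C7 should stabilise positive character arising at C7 as O2 departs. O6 was expected to take up negative character. The forecaster thought that a polar transition state would be rewarded in the gas phase too, since the charges would lie close together. Against this the forecaster argued that a four-membered arrangement with a bent cumulated carbon should cost energy. Weighing both sides, the forecaster expected a barrier between those of an easy and a very difficult shift. The forecaster judged the product to be much more stable than the reactant, and it concluded that the transition state would be central. The bridging oxygen was expected to stand nearly symmetrically between the two carbons, with the forming bond guessed somewhat longer than the breaking one.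

The saddle point and the energies are the RGD1 data set's: electronic energies at B3LYP-D3/TZVP in the gas phase, each side as the set optimised it. The set assigned the saddle point to this reaction with a trained classifier and reports no path followed from it at a DFT level. Bond orders (Wiberg, IAO basis) and IAO charges are ours, at B3LYP-D3(BJ)/def2-SVP on the set's geometries. The set lists the step the other way round, so the barrier at the set's level is counted from the set's energies of the saddle point and of the side told here as the reactant.

The geometry of the four-membered ring comes before the energies. For the bond that breaks, the optimised saddle point has C7-O2 at 1.92 Å at the transition state. On this distance: the forecast of 1.85 Å for C7-O2 is 0.07 Å shorter than the calculated value and counts as a hit. The bond that forms appears in the same structure as O2-C1 at 1.67 Å. The forecast of 1.95 Å for O2-C1 is 0.28 Å longer than the calculated value. The guess that the forming bond would be longer than the breaking one does not hold. The bond orders put the same two contacts on a common scale: the calculation assigns a bond order of 0.43 for C7-O2 and a bond order of 0.58 for O2-C1. Expressed as shares of the change between reactant and product, C7-O2 has made 56% of its change in bond order, and O2-C1 has made 57% of its change in bond order. As to the position of the saddle point between the two sides, the blind forecast that the transition state would be central holds: the transition state is central.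

The energies come next. The shift of the hydroxyl group has a reaction energy of -18.1 kcal/mol. The way back meets a 50.6 kcal/mol reverse barrier above the product. In the forward direction the saddle point stands as a 32.5 kcal/mol barrier above the reactant. For this height, the blind forecast of 31.0 kcal/mol for the barrier lies 1.5 kcal/mol under the calculated value and counts as a hit.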